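Look at the drawn structure with me, `Fc1ccccc1[C@@H:5]([C:6]#[CH:8])[O:2][CH:3]=[CH2:7]`, and see which groups sit on or next to the reacting atoms. C5 carries the fluorophenyl ring, a hydrogen, the ethynyl group made of C6 and C8, and the ether oxygen O2. On the other side of O2 stands a vinyl group, C3 and its methylene end C7. C8 is the terminal alkyne carbon and bears one hydrogen.

What has to happen to arrive at `Fc1ccccc1[CH:5]=[C:6]=[CH:8][CH2:7][CH:3]=[O:2]`? One bond forms, C7-C8, and it joins the methylene end to the alkyne terminus. One bond breaks, O2-C5, and with it the oxygen leaves the carbon next to the ring. The other four bonds only change their order. C3-O2 rises to a double bond, and that gives the aldehyde. C7-C3 drops to a single bond. C5-C6 rises to a double bond, while C6-C8 goes from a triple bond to a double one, so C6 becomes the middle carbon of an allene. How are the reacting atoms arranged at the saddle point? They form a ring of six atoms: O2, C3, C7, C8, C6 and C5.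

Now the questions that the drawing leaves open. How high is the barrier, and what is the energy of the allenyl aldehyde against the ether? For energies you need a convention: the level is B3LYP-D3(BJ)/def2-SVP in the gas phase and the energies are given in electronic energy, unless something else is named; a barrier is counted from the reactant at its lowest located minimum. The saddle point and the minima on both sides were optimised there, and every other level is a single point on those structures.

For the climb, the calculation gives a barrier of 24.4 kcal/mol in electronic energy above the reactant at its lowest located minimum at B3LYP-D3(BJ)/def2-SVP in the gas phase. Across the whole step it finds a reaction energy of -28.1 kcal/mol in electronic energy between the separate, relaxed molecules of the two sides at B3LYP-D3(BJ)/def2-SVP in the gas phase.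

What does the next level say? You get a barrier of 23.4 kcal/mol in electronic energy above the reactant at its lowest located minimum at B3LYP/6-31G(d)//B3LYP-D3(BJ)/def2-SVP in the gas phase. With it comes a reaction energy of -31.8 kcal/mol in electronic energy between the separate, relaxed molecules of the two sides at B3LYP/6-31G(d)//B3LYP-D3(BJ)/def2-SVP in the gas phase.

And the third level? Here the step has a barrier of 29.4 kcal/mol in electronic energy above the reactant at its lowest located minimum at ωB97X-D/6-311+G(d,p)//B3LYP-D3(BJ)/def2-SVP in the gas phase. The computed balance is a reaction energy of -28.4 kcal/mol in electronic energy between the separate, relaxed molecules of the two sides at ωB97X-D/6-311+G(d,p)//B3LYP-D3(BJ)/def2-SVP in the gas phase. As for the shift, going from B3LYP-D3(BJ)/def2-SVP to ωB97X-D/6-311+G(d,p)//B3LYP-D3(BJ)/def2-SVP, in electronic energy in the gas phase, raises the barrier, counted from the reactant at its lowest located minimum, by 5.0 kcal/mol.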